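In `C[C:4]#[N+:9][O-:5].C[C:3](C)=[N:6]C(F)(F)F>>C[C:4]1=[N:9][O:5][C:3](C)(C)[N:6]1C(F)(F)F`, the bonds to be made are C4-N6 and O5-C3, and every connection drawn in the two reactants remains in the product. As drawn, from left to right, this step is a 1,3-dipolar cycloaddition of a nitrile oxide to an imine. The nitrile oxide `C[C:4]#[N+:9][O-:5]` reacts through a chain of three heavy atoms: C4 is triple-bonded to N9, and N9 is singly bonded to O5. As drawn, N9 carries a formal positive charge and O5 a formal negative charge. Beyond this chain, C4 bears one methyl group. The imine `C[C:3](C)=[N:6]C(F)(F)F` has a double bond between C3 and N6. C3 bears two methyl groups and N6 bears a trifluoromethyl group, so neither atom of the double bond carries hydrogen. The labels fix the pairing of the atoms: C4, the carbon of the nitrile oxide, joins N6, the nitrogen of the imine, and O5, the oxygen of the nitrile oxide, joins C3, the carbon of the imine. C4-N9 drops from a triple to a double bond, and N6-C3 drops to a single bond. At the saddle point, C4, N9, O5, C3 and N6 form a ring of five atoms. The product `C[C:4]1=[N:9][O:5][C:3](C)(C)[N:6]1C(F)(F)F` is a neutral ring of five atoms, with the new bonds C4-N6 and O5-C3 and with the formal charges gone. In it C4 bears its methyl group and a double bond to N9, C3 bears two methyl groups between O5 and N6, and N6 bears the trifluoromethyl group between C3 and C4. Electronic energies in the gas phase, barriers from the separated molecules; both levels on geometries from B3LYP-D3(BJ)/def2-SVP. -7.6 kcal/mol: by so much this step's barrier moves from B3LYP/def2-SVP, 13.1 kcal/mol, to B3LYP-D3(BJ)/def2-SVP, 5.5 kcal/mol. The 66 steps of its class computed alike show -7.9 kcal/mol in the median for that change, eight of ten between -9.1 kcal/mol and -5.9 kcal/mol: this step lies inside that span. A next step of this class computed alike: its barrier at B3LYP/def2-SVP plus the class's median, give or take 2.0 kcal/mol, is what to expect at B3LYP-D3(BJ)/def2-SVP: it held in eight of ten or more of these steps. For this step the sum is 5.2 kcal/mol and the barrier at B3LYP-D3(BJ)/def2-SVP 5.5 kcal/mol: 0.3 kcal/mol apart, within the allowance; with nothing added the two barriers lie 7.6 kcal/mol apart; this step is one of the 66 steps counted.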